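Look at the ring in `COC[C@H:7]1[CH:6]=[CH:1][CH2:5][O:9][S@:2]1=O` and read off what sits at each reacting atom. C7 carries a methoxymethyl group and one hydrogen, and it is bonded to S2. The methoxy oxygen stands one methylene away from C7, outside the ring. S2 carries a doubly bonded oxygen outside the ring, and it is bonded to C7 and to the ring oxygen O9. C5 is a plain methylene with two hydrogens, set between O9 and the alkene carbon C1. C6 and C1 each carry one hydrogen and are joined by the ring's double bond. Going round, the ring holds six atoms: C7, C6, C1, C5, O9 and S2, of which four are carbon, one is oxygen and one is sulfur. C7 and S2 are both drawn with a fixed configuration.

The whole change as drawn is `COC[C@H:7]1[CH:6]=[CH:1][CH2:5][O:9][S@:2]1=O>>COC/[CH:7]=[CH:6]/[CH:1]=[CH2:5].O=[S:2]=[O:9]`. As drawn, from left to right, this step is a retro-hetero-Diels-Alder loss of sulfur dioxide from a sultine to a diene.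

Two bonds break, and both are ring bonds. C7-S2 breaks. C5-O9 breaks. The ring opens at these two places and comes apart into two molecules. One is `[CH2:5]=[CH:1]/[CH:6]=[CH:7]/COC`, a chain that runs C7, C6, C1, C5, with the methoxymethyl group on C7 and a bare methylene end at C5. The other is `O=[S:2]=[O:9]`, which holds S2, O9 and the oxygen that S2 carried outside the ring. The remaining bonds have to be redrawn to match. C7-C6 rises to a double bond. C1-C5 rises to a double bond. C6-C1 drops to a single bond. O9-S2 rises to a double bond. In the drawn product, C1 and the methoxymethyl group stand trans across C7-C6. Neither C7 nor S2 is drawn as a stereocentre on the product side. The methoxymethyl group stays on C7, with its own atoms and bonds unchanged.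

How far a bond has come means the share that it has made of its change in Wiberg bond order between the path's two ends; energies are electronic, at B3LYP-D3(BJ)/def2-SVP, in the gas phase, counted from the minimum at the reactant end of the path. 22.4 kcal/mol up to the saddle point, +10.6 kcal/mol from end to end of the path. The saddle point has C7-S2 at 2.30 Å (bond order 0.38) and C5-O9 at 1.95 Å (bond order 0.41). At the saddle point the two breaking bonds have come 57% of their way on the mean; its class, 276 steps computed alike, has a median of 55%, with eight of ten from 53% to 57%: this step lies at the upper edge of that span, within a point of its end. Up to a reaction energy of +7.3 kcal/mol, their median, these steps make up the less uphill half, with saddle points at a median of 54%; the other half at 56%: in this class the bonds have come less far at the saddle points of the less uphill steps; this step is of the more uphill half. Its class beside two others computed alike, in the order of their median reaction energies; each gives that median and the median of how far the bonds have come at the saddle points: a reduction of a carbonyl group by a borane (hydride from boron to carbon), 156 steps: -41.2 kcal/mol, 31%; a gas-phase four-centre addition of a single alcohol molecule across the carbonyl group of a ketene, 30 steps: -10.6 kcal/mol, 49%; this step's class, 276 steps: +7.3 kcal/mol, 55%. Within 2 points of the median of this step's class: there lie eight of ten or more of its steps, and so much a next step of the class has to allow for; less far the less uphill that next step is.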